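In `O=C1CC[N+:9](=[CH2:5])[N-:6]1.COC(=O)C[C:3]#[CH:4]>>COC(=O)C[C:3]1=[CH:4][N:6]2C(=O)CC[N:9]2[CH2:5]1` the bonds to make are C5-C3 and N6-C4.

The step drawn here, read from left to right, is a 1,3-dipolar cycloaddition of an azomethine imine to an alkyne.

One molecule, `[CH2:5]=[N+:9]1CCC(=O)[N-:6]1`, is a five-membered ring of N6, N9, two methylene carbons and a carbonyl carbon. N9 carries the positive charge and a double bond out to the methylene carbon C5, while N6 carries the negative charge and is bonded to the ring carbonyl carbon. The partner, `[CH:4]#[C:3]CC(=O)OC`, is the methyl ester of a terminal alkyne: C4 is the end carbon with its one hydrogen, and C3 carries a methylene group that leads to the ester group. No bond has to be broken outright: C5-N9 drops to a single bond, and C3-C4 drops from a triple to a double bond. The product, `COC(=O)C[C:3]1=[CH:4][N:6]2C(=O)CC[N:9]2[CH2:5]1`, holds a new five-membered ring of C3, C4, N6, N9 and C5, which shares both nitrogens with the old ring. The drawing of the product carries no formal charges.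

The level is B3LYP-D3(BJ)/def2-SVP throughout, and the kind of energy is electronic; the geometries are those optimised in the gas phase, and a solvent model enters by single-point energies on them; as its zero a barrier has the separated molecules. For this step the calculation gives a barrier of 2.7 kcal/mol in the gas phase and of 6.7 kcal/mol in a conductor-like polarizable continuum model of toluene: a change of +4.0 kcal/mol. Among the steps counted for the class, 187 in all, the barrier shifts by a median of +1.7 kcal/mol, in eight of ten steps by +1.0 kcal/mol to +3.0 kcal/mol; this step belongs to those counted and lies above that span. Turning to a further step of this class, the estimate of the barrier in the conductor-like model of toluene is the value in the gas phase plus 1.7 kcal/mol; the margin on that is 1.3 kcal/mol, the farthest that the span runs from its median; the margin takes up the spread of the shift: how near a continuum model comes to a real solvent is another matter; more than half of the median shift is margin here (1.3 kcal/mol of 1.7 kcal/mol): the direction carries to a further step, the size much less so. Taking this step as the case, 2.7 kcal/mol plus 1.7 kcal/mol is 4.4 kcal/mol; the calculation in the conductor-like model of toluene gives 6.7 kcal/mol, and that leaves 2.3 kcal/mol, outside the margin; without the 1.7 kcal/mol of the rule the gap is 4.0 kcal/mol.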